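What the forecaster could see was the step as drawn, with the bonds that change marked: `CC(C)(C)O[C@@:10](Oc1ccccc1)([N@@H+:1](Cc1ccc(C(=O)NO)cc1)Cc1cccc(Cl)c1)[O-:2].[O:3]=[c:11]1cccc[nH:6]1>>c1c(cccc1C[N:1](Cc1ccc(C(=O)NO)cc1)[C@:10](Oc1ccccc1)(OC(C)(C)C)[OH:2])Cl.[OH:3][c:11]1cccc[n:6]1`. What it could not see was any number from the calculation. In the substrate, C10 bears a tert-butoxy group, a phenoxy group, the negatively charged O2 and the positively charged N1. N1 carries H1 and two substituted benzyl groups. In the pyridone, H6 is bonded to N6, and O3 is double-bonded to C11. Two bonds form, O2-H6 and H1-O3, and two break, N1-H1 and N6-H6. On the product side N1 carries no charge, O2 bears the former H6, O3 bears the former H1, and N6 has no hydrogen.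

The drawing shows a proton relay by way of 2-pyridone that turns a zwitterionic tetrahedral adduct into the neutral form.

The forecaster pictured one bridging pyridone that gives H6 to O2 and takes H1 from N1. It reasoned that the separated charges of the substrate would be poorly stabilised. It reasoned that removing them should make the step strongly downhill. The forecaster concluded that the transition state would be early. The forecaster judged that little heavy-atom reorganisation would be needed, and it inferred a figure for the free energy barrier from this.

The forecaster also weighed the two hydrogens against each other. It expected H6 to have moved further than H1, because it thought the alkoxide would supply the driving force. It expected N6-H6 to be clearly stretched and near the midpoint of its transfer. The forecaster reasoned that the negative charge developing on the pyridone unit would pull H1 strongly from N1. It expected O3 to stand close to H1 and at a distance beyond that of a finished hydroxyl bond.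

Both geometries and energies come from OrbMol v2, which is a neural network potential. Values are gas-phase free energy (low modes after Grimme, 1 atm and 298 K), counted from the path's first minimum; in that minimum the molecules lie together as one complex.

For this step the computation returns a barrier that comes to 5.9 kcal/mol. The blind guess of 3.0 kcal/mol for the barrier ended up 2.9 kcal/mol too low. A single conformer and arrangement of the partners was followed, and a lower one may exist.

The next question concerns the geometry around H6. The reactant holds this hydrogen on N6 with an N6-H6 separation of 1.04 Å at the start of the path, and the saddle point shows N6-H6 at 1.52 Å at the saddle point. The guess of 1.30 Å for N6-H6 lay 0.22 Å too short.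

On the far side of H6, the optimised saddle point has O2-H6 of length 1.06 Å in the transition structure, and the product has O2-H6 of length 1.00 Å at the product end.

Distances can be set beside bond orders. GFN2-xTB provided the Wiberg bond orders. For the two bonds to H6, the saddle point has N6-H6 with a bond order of 0.20 in the transition state and O2-H6 with a bond order of 0.65. Around C10, the same structure has C10-O2 with a bond order of 1.08 and N1-C10 with a bond order of 0.84. The ring of the pyridone contributes O3-C11 with a bond order of 1.30. For the two bonds to H1, the computed structure has N1-H1 with a bond order of 0.54 and H1-O3 with a bond order of 0.34.

The distances around H1 complete the picture. The reactant has N1-H1 of length 1.04 Å at the path's reactant end, and the saddle point has N1-H1 at 1.20 Å at the transition state. In the product, O3 and H1 stand at an H1-O3 distance of 0.99 Å in the path's last minimum. The saddle point itself has H1-O3 measuring 1.31 Å in the transition structure. The forecast of 1.40 Å for H1-O3 proved 0.09 Å too long. The potential was built to copy ωB97M-V with def2-TZVPD. To match DFT on similar steps, the energy of the saddle point was lowered by three tenths of a kcal/mol.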